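`[H]/N=C1/[C:8](C)=[C:6]([NH2:9])[CH:7]1C`

A methyl group on C8, an amino group on C6 with N9 as its nitrogen, and a methyl group and a hydrogen on C7: these sit on the reacting atoms of `[H]/N=C1/[C:8](C)=[C:6]([NH2:9])[CH:7]1C>>[H]/N=C1/[C:8](C)([C-:6]=[NH2+:9])[CH:7]1C`, and next to them stands an unlabelled imine carbon, bonded to both C7 and C8 and double bonded to a nitrogen that carries one hydrogen. Its class: steps of two public data sets, computed anew, in which bonds between the same elements form, break and change their order in the same pattern.

The reactant `[H]/N=C1/[C:8](C)=[C:6]([NH2:9])[CH:7]1C` is a four-membered carbon ring. Around it run the imine carbon, C8, C6 and C7, in that sequence, and the one carbon-carbon double bond of the ring lies between C8 and C6. C7 is the saturated ring atom, and it stands across the ring from C8, with the imine carbon bonded to both of them.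

Four bonds change in this step. C7-C8 forms. C7-C6 breaks, and C7 exchanges one ring neighbour for another. C6-C8 drops to a single bond. C6-N9 rises to a double bond. At the saddle point, three of the four labelled atoms form a ring, and a bond that changes lies outside it.

The product `[H]/N=C1\[CH:7](C)[C:8]1(C)[C-:6]=[NH2+:9]` holds a new three-membered ring made of the imine carbon, C7 and C8. C8 now bears C6 outside the ring, beside its methyl group. C6 carries a formal negative charge and is double bonded to N9, which carries a formal positive charge and two hydrogens.

On geometries from B3LYP-D3(BJ)/def2-SVP throughout: electronic energies in the gas phase, with barriers from the minimum at the reactant end of the path. This step's barrier reads 73.5 kcal/mol at B3LYP/def2-SVP and 72.7 kcal/mol at B3LYP-D3(BJ)/def2-SVP, a move by -0.8 kcal/mol. In its class, 116 steps computed alike, the same change comes to -0.1 kcal/mol in the median and to between -0.6 kcal/mol and +0.3 kcal/mol in eight of ten: this step lies under the lower end of that span. The class's median move, -0.1 kcal/mol, is small: what counts on a next step of this class computed alike is the allowance: the barrier at B3LYP/def2-SVP with the median added came within 0.5 kcal/mol of the barrier at B3LYP-D3(BJ)/def2-SVP in eight of ten or more of these steps. For this step the sum did not come within the allowance: 73.4 kcal/mol, 0.7 kcal/mol from its barrier at B3LYP-D3(BJ)/def2-SVP; without the median added the miss is 0.8 kcal/mol; this step is itself among the 116 steps counted.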